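Before any number arrives, the drawing is the one thing to trust, so what does it show? In the ketene `CO[C:7](OC)=[C:4]=O`, C7 carries two methoxy groups, C4 carries the oxygen, and a double bond joins C7 to C4. In propyne, `C[C:2]#[CH:8]`, C2 carries a methyl group, C8 carries a hydrogen, and a triple bond joins the two.

Where does the fork lie? It lies in which end of the triple bond meets which ketene carbon. The path called unsubstituted carbon to carbonyl carbon, `CO[C:7](OC)=[C:4]=O.C[C:2]#[CH:8]>>CO[C:7]1(OC)[C:4](=O)[CH:8]=[C:2]1C`, forms C4-C8 and C7-C2. The path called substituted carbon to carbonyl carbon, `CO[C:7](OC)=[C:4]=O.C[C:2]#[CH:8]>>CO[C:7]1(OC)[C:4](=O)[C:2](C)=[CH:8]1`, forms C4-C2 and C7-C8. On both paths C7-C4 drops to a single bond and C2-C8 drops to a double bond. Each product is a four-membered ring. In `COC1(OC)C(=O)C=C1C` the methyl-bearing ring carbon adjoins the carbon with the two methoxy groups; in `COC1(OC)C=C(C)C1=O` it adjoins the carbonyl carbon.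

What would one expect from these structures alone? The forecaster reasoned that the polarized ketene would be attacked at C4. It reasoned that C8 would be the more nucleophilic end of the alkyne, because positive character on C2 would be stabilized by the methyl group. The forecaster expected that pairing C8 with C4 would be the natural polarity match. The forecaster judged that the reversed pairing would cost on two counts: positive charge on the bare terminal carbon C8, and the methyl group of C2 near the carbonyl oxygen. The forecaster thought that the unsubstituted carbon to carbonyl carbon path would have the lower barrier, and it judged how wide the gap would be.

For the energies, unless something else is named, an energy here is an electronic energy at ωB97M-V/def2-TZVP on geometries from B3LYP-D3(BJ)/def2-SVP in the gas phase, and a barrier is counted from the separated molecules. On the direction, the blind forecast that the unsubstituted carbon to carbonyl carbon path would have the lower barrier holds: the barrier in electronic energy above the separated molecules at ωB97M-V/def2-TZVP//B3LYP-D3(BJ)/def2-SVP in the gas phase on the substituted carbon to carbonyl carbon path, 14.7 kcal/mol, is higher than that on the unsubstituted carbon to carbonyl carbon path, 13.0 kcal/mol. The blind forecast of 3.0 kcal/mol for the gap by which the unsubstituted carbon to carbonyl carbon path would lie below the other, both barriers taken in electronic energy above the separated molecules at ωB97M-V/def2-TZVP//B3LYP-D3(BJ)/def2-SVP in the gas phase, came out 1.3 kcal/mol too large, which counts as a hit.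

What do the structures behind these barriers look like? Distances alone leave open how much bonding has developed, and that has to be known too. By bond order is meant the Wiberg bond order in the IAO basis, at B3LYP-D3(BJ)/def2-SVP. The path joining C8 to C4 shows 2.88 Å for C7-C2 and 1.96 Å for C4-C8 at the transition state of the unsubstituted carbon to carbonyl carbon path. How far have these two bonds come? C4-C8 has covered 35% of the way to its product bond order, while C7-C2 has covered 8% of the way to its product bond order.

Is the other saddle point built on different lines? The path joining C2 to C4 shows 2.77 Å for C7-C8 and 1.94 Å for C4-C2 at the transition state of the substituted carbon to carbonyl carbon path. Its two bonds can be put to the same test. C4-C2 has covered 36% of the way to its product bond order, while C7-C8 has covered 10% of the way to its product bond order.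

Where along the reaction do these saddle points stand? The transition state is early in both paths.

What does the comparison of the two barriers come to, stated as a single difference? The barrier in electronic energy above the separated molecules at ωB97M-V/def2-TZVP//B3LYP-D3(BJ)/def2-SVP in the gas phase of the unsubstituted carbon to carbonyl carbon path lies 1.7 kcal/mol below that of the substituted carbon to carbonyl carbon path, and the unsubstituted carbon to carbonyl carbon path is favoured over the substituted carbon to carbonyl carbon path, of the paths computed.

The products deserve their own check. The calculation gives a reaction energy on the unsubstituted carbon to carbonyl carbon path of -60.4 kcal/mol in electronic energy between the separate, relaxed molecules of the two sides at ωB97M-V/def2-TZVP//B3LYP-D3(BJ)/def2-SVP in the gas phase. For the other product it gives a reaction energy on the substituted carbon to carbonyl carbon path of -59.4 kcal/mol in electronic energy between the separate, relaxed molecules of the two sides at ωB97M-V/def2-TZVP//B3LYP-D3(BJ)/def2-SVP in the gas phase.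

One doubt remains: what happens to the pair of barriers at the level used for the geometries? The barrier in electronic energy above the separated molecules at B3LYP-D3(BJ)/def2-SVP in the gas phase on the substituted carbon to carbonyl carbon path, 9.5 kcal/mol, is higher than that on the unsubstituted carbon to carbonyl carbon path, 6.7 kcal/mol.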